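On the azide `CC[N:8]=[N+:4]=[N-:5]` the ethyl group sits on N8, the nitrogen at one end of a chain of three nitrogens. N4 stands in the middle of that chain, and N5, at the other end, carries no substituent. On the alkyne `C[C:7]#[C:1]COC(C)=O` neither end of the triple bond C7-C1 is bare. C7 carries a plain methyl group. C1 carries a methylene group, and that methylene is tied through oxygen to an acetyl group, which makes up the ester side chain. With labels on the reacting atoms, the reaction is `CC[N:8]=[N+:4]=[N-:5].CC(=O)OC[C:1]#[C:7]C>>CC[n:8]1[n:4][n:5][c:1](COC(C)=O)[c:7]1C`.

As drawn, from left to right, this step is a 1,3-dipolar cycloaddition of an azide to an alkyne.

Reading the two sides against each other, two bonds form: N8-C7 and N5-C1. The chain N8, N4, N5 stays intact. C7-C1 is drawn as a triple bond in the alkyne and as a ring bond in the product. The product has a ring of five atoms, three nitrogens in a row and two carbons. In that ring the ethyl group on N8 and the methyl group on C7 are neighbours, and the ester side chain on C1 stands next to N5.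

For the numbers that come next, unless something else is named, barriers are counted from the complex of the two partners and given in electronic energy, in the gas phase, at B3LYP-D3(BJ)/def2-SVP. Charges are IAO charges and bond orders are Wiberg bond orders in the IAO basis. The atoms to watch on the path are N8 with C7 and N5 with C1. The point at 4% of the stretch of the path in which the bonds change has an electronic energy at B3LYP-D3(BJ)/def2-SVP in the gas phase of 18.1 kcal/mol above the complex of the two partners, with 2.46 Å for N8-C7 (bond order 0.08), 2.49 Å for N5-C1 (0.08).

Where does the transition state lie on this path? 29% of the stretch of the path in which the bonds change lies before the transition state. How far have the two forming bonds come at that point? At the transition state the two forming bonds stand, on average, at 21% of their change in bond order; under 40% counts as early and over 60% as late, so it is early; the per cent of the stretch measures something else, the place on the way. How high is it? The calculation gives a 23.4 kcal/mol barrier at B3LYP-D3(BJ)/def2-SVP in the gas phase, in electronic energy, above the complex of the two partners. Beside it stands a 26.0 kcal/mol barrier at ωB97M-V/def2-TZVP//B3LYP-D3(BJ)/def2-SVP in the gas phase, in electronic energy, above the complex of the two partners.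

Along the path the bonds change in one stage. On the other side of the barrier, look once more at N8 with C7 and at N5 with C1, the atoms of the new bonds. The point at 97% of the stretch of the path in which the bonds change has an electronic energy at B3LYP-D3(BJ)/def2-SVP in the gas phase of 44.9 kcal/mol below the complex of the two partners, with 1.45 Å for N8-C7 (bond order 1.16), 1.41 Å for N5-C1 (1.25). The path goes on beyond the point at 97% of that stretch: the energy there is still 20.3 kcal/mol above the minimum at the product end of the path. For the step as a whole there is a -65.2 kcal/mol reaction energy at B3LYP-D3(BJ)/def2-SVP in the gas phase, in electronic energy, between the minima at the two ends of the path.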